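`C[C@@:4]12C[C@H](C(=O)C(F)(F)F)[C@@H:5]([CH:1]=[N:2]1)[N:8]=[N:7]2`

Notes to self on this step, reading the drawing first. C4 carries the methyl group and is bonded to N2, N7 and a ring methylene. C5 carries one hydrogen and is bonded to C1, N8 and the ring carbon that bears the trifluoroacetyl group. That group therefore sits one atom away from C5. C1 is an imine carbon with one hydrogen, doubly bonded to N2, and N7 is doubly bonded to N8 in an azo unit. C4 and C5 are the two bridgeheads, joined by three bridges of two atoms each: the azo unit, the imine, and the pair made of the methylene and the carbon with the trifluoroacetyl group.

The step as drawn: `C[C@@:4]12C[C@H](C(=O)C(F)(F)F)[C@@H:5]([CH:1]=[N:2]1)[N:8]=[N:7]2>>C[C:4]1=[N:2][CH:1]=[CH:5][C@@H](C(=O)C(F)(F)F)C1.[N:8]#[N:7]`.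

As drawn, from left to right, this step is a retro-Diels-Alder loss of dinitrogen from the bicyclic adduct of an azine and an alkene.

Reading across the arrow, two bonds break, C4-N7 and N8-C5. N7-N8 rises to a triple bond, and the two nitrogens leave as dinitrogen. C4-N2 rises to a double bond, C5-C1 rises to a double bond, and C1-N2 drops to a single bond. The organic product is a single six-membered ring that keeps the methyl group and the trifluoroacetyl group. Neither of these two groups has a bond on the list of changes.

What would one expect from the structures alone? The forecaster reasoned that the two breaking bonds would differ. The forecaster reasoned that positive or radical character at C4 would be eased by the methyl group and the lone pair of N2. It reasoned that C5 would get little such help from the trifluoroacetyl group next door. It expected C4-N7 to stretch ahead of N8-C5. Loss of dinitrogen should release a great deal of energy, and the azo unit should be a good leaving group. The forecaster concluded that the transition state should be early, with both bonds lengthened only modestly. The barrier should be moderate for this electron-poor substitution. No intermediate was expected, and one transition state should carry the step in a single stage.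

Now the calculation. Bond orders are Wiberg bond orders in the IAO basis. Barriers are counted from the minimum at the reactant end of the path; unless something else is named they are given in electronic energy, in the gas phase, at B3LYP-D3(BJ)/def2-SVP.

The thing to follow along the path is the pair of breaking bonds, C4-N7 and N8-C5, with the energy beside them. What is there to see in that pair on the way up? At 24% of the stretch of the path in which the bonds change the electronic energy at B3LYP-D3(BJ)/def2-SVP in the gas phase is 6.6 kcal/mol above the minimum at the reactant end of the path, with C4-N7 at 1.78 Å (bond order 0.60), N8-C5 at 1.82 Å (0.60).

Where does the transition state lie? The transition state comes at 26% of the stretch of the path in which the bonds change. How high is the top? The climb to it comes out as a 6.7 kcal/mol barrier in electronic energy above the minimum at the reactant end of the path at B3LYP-D3(BJ)/def2-SVP in the gas phase. Next to that stands a 10.1 kcal/mol barrier in electronic energy above the minimum at the reactant end of the path at ωB97M-V/def2-TZVP//B3LYP-D3(BJ)/def2-SVP in the gas phase. On the height, the blind forecast of 24.0 kcal/mol for the barrier in electronic energy above the minimum at the reactant end of the path at B3LYP-D3(BJ)/def2-SVP in the gas phase came out 17.3 kcal/mol too high. The blind forecast that the transition state would be early holds: judged by how far the bond changes have come, the transition state is early.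

Do the two bonds go together or one after the other? N8-C5 and C4-N7 are about equally far along at the transition state. C4-N7 is half changed at 35% of the stretch of the path in which the bonds change, and N8-C5 is half changed at 33% of that stretch. Concerning the sequence, the blind forecast that C4-N7 would change before N8-C5 along the path stays open: the calculation does not settle it. For the shape of the path as a whole, the forecast that the path would run in one stage holds: the path runs in one stage.

What about the far side of the saddle point? The same pair is the one to look at. At 76% of the stretch of the path in which the bonds change the electronic energy at B3LYP-D3(BJ)/def2-SVP in the gas phase is 15.1 kcal/mol below the minimum at the reactant end of the path, with C4-N7 at 2.27 Å (bond order 0.10), N8-C5 at 2.34 Å (0.10). At 76% of that stretch the path is not yet at its end: the energy there lies 22.5 kcal/mol above the minimum at the product end of the path. The calculation gives a reaction energy of -37.6 kcal/mol in electronic energy between the minima at the two ends of the path at B3LYP-D3(BJ)/def2-SVP in the gas phase.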